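`O=[S:5]1(=O)[CH2:2][CH:9]=[CH:4][C@@H:6]1Br>>O=[S:5]=O.Br/[CH:6]=[CH:4]/[CH:9]=[CH2:2]`

`O=[S:5]1(=O)[CH2:2][CH:9]=[CH:4][C@H:6]1c1ccc(Br)cc1>>O=[S:5]=O.Brc1ccc(/[CH:6]=[CH:4]/[CH:9]=[CH2:2])cc1`

One class holds both reactions shown: taken from left to right as drawn, either one is a cheletropic loss of sulfur dioxide from a 3-sulfolene to a diene.

The single change between the two structures is the group on C6: a bromine atom in the bromo member, a 4-bromophenyl group in the 4-bromophenyl member. On the left-hand side of each reaction stands one molecule, a five-membered ring of S5, C2, C9, C4 and C6, in which S5 carries two oxygen atoms and C9-C4 is a double bond. On the right-hand side stand two molecules: sulfur dioxide, made up of S5 and its two oxygen atoms, and an open-chain diene with the carbon sequence C2, C9, C4, C6. The same bonds change in both members. C2-S5 breaks and C6-S5 breaks, which opens the ring. C2-C9 rises to a double bond, C4-C6 rises to a double bond, and C9-C4 drops to a single bond. The varied group stands on C6, an atom whose bonds change: on the left-hand side a ring carbon bonded to S5, on the right-hand side a terminal carbon of the diene. In the bromo member the bromine atom is bonded directly to C6. In the 4-bromophenyl member a carbon of the benzene ring is bonded to C6, and the bromine atom stands para to that carbon.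

Lower means further towards the negative; at 1.0 kcal/mol or less apart, two reaction energies are too close to call; gas phase and electronic energy are common to the four reaction energies; at neither level is a structure relaxed again: reactants and products stand as optimised at B3LYP-D3(BJ)/def2-SVP; for both members the reaction energy is taken between the separate, relaxed molecules of the two sides, right-hand side less left-hand side. For the reaction energy at B3LYP-D3(BJ)/def2-SVP the calculation returns 3.5 kcal/mol for the bromo member and 3.4 kcal/mol for the 4-bromophenyl member; with a difference of 0.1 kcal/mol no lower member is named. The reaction energies at B3LYP-D3(BJ)/def2-TZVP are 8.6 kcal/mol (the bromo member) and 7.4 kcal/mol (the 4-bromophenyl member), so that the 4-bromophenyl member lies 1.2 kcal/mol lower. The 4-bromophenyl member's reaction energy less the bromo member's equals the energy of an exchange on paper, in which the 4-bromophenyl member's reaction runs forwards and the bromo member's backwards. The step from B3LYP-D3(BJ)/def2-SVP to B3LYP-D3(BJ)/def2-TZVP changes the reaction energy of the bromo member by +5.1 kcal/mol and that of the 4-bromophenyl member by +4.0 kcal/mol: the difference goes from -0.1 kcal/mol to -1.2 kcal/mol, a change of 1.1 kcal/mol. The count for this class covers 438 pairs built from 294 reactions: one reaction energy shifts by 4.2 kcal/mol and a pair's difference by 0.6 kcal/mol (median sizes); in eight pairs out of ten the difference changes by 1.3 kcal/mol at most; of 330 pairs with a lower member at B3LYP-D3(BJ)/def2-SVP, that member is still the lower at B3LYP-D3(BJ)/def2-TZVP in 299, the other one in none, and the call is too close in 31; this pair was itself counted for the class. Looking ahead to the next pair of this class, the difference at B3LYP-D3(BJ)/def2-TZVP can be put equal to the one at B3LYP-D3(BJ)/def2-SVP, a rule that is off by 1.3 kcal/mol or less eight times out of ten; of the 330 ranked pairs the ranking survives in 299; one reaction energy alone shifts by 4.2 kcal/mol in the median, at least double the 0.6 kcal/mol of a difference; what is measured is the change of level, not the error of either level. Held against that rule, this pair's difference changes by 1.1 kcal/mol, within the rule's 1.3 kcal/mol; no ranking can be given at B3LYP-D3(BJ)/def2-SVP; at B3LYP-D3(BJ)/def2-TZVP the 4-bromophenyl member is the lower.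

How often such an estimate holds was counted on some computed cases of the class; for further cases it may hold less often.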